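In `O=C1CC[N+:2](=[CH2:4])[N-:1]1.Brc1ccc([C:9]#[CH:3])cc1>>O=C1CC[N:2]2[CH2:4][CH:3]=[C:9](c3ccc(Br)cc3)[N:1]12`, N1 bears the formal negative charge and stands next to a carbonyl group, N2 bears the formal positive charge and a double bond to the methylene end C4, and the alkyne ends in C3, which carries a hydrogen, and C9, which carries a bromine-substituted aryl ring. A five-membered ring holds the carbonyl group, two methylene groups and both nitrogens. Partner A is `[CH2:4]=[N+:2]1CCC(=O)[N-:1]1`, which bears N1, N2 and C4, and partner B is `[CH:3]#[C:9]c1ccc(Br)cc1`, which bears C3 and C9. As drawn, from left to right, this step is a 1,3-dipolar cycloaddition of an azomethine imine to an alkyne. Two bonds form, C4-C3 and N1-C9. C4-N2 is drawn double on the left and single on the right, and C3-C9 is drawn triple on the left and double on the right.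

The forecaster reasoned that C4 would be the electrophilic end of the dipole. The forecaster judged that delocalization onto the adjacent carbonyl would temper the nucleophilicity of N1. The terminal carbon C3 should be the natural site of attack by an electrophile, since positive character would then develop on C9 beside the aryl ring. C4 was expected to reach for C3, with N1-C9 closing once N1 could quench the charge at C9. C4-C3 should therefore be further along than N1-C9 at the transition state. The forecaster expected C4-C3 to be the shorter of the two and N1-C9 to stay long and weakly engaged. The forecaster thought an unactivated aryl alkyne would be a poor dipolarophile. The forecaster argued, mistakenly, that the dipole would also give up its amide delocalization on reaction; N1 loses its formal negative charge but remains an amide nitrogen in the product. The forecaster concluded that the cycloaddition would be feasible but not fast.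

How long are the two forming bonds at the saddle point? The optimised structure has 2.11 Å for C4-C3 and 2.54 Å for N1-C9 at the transition state. The forecast of 2.18 Å for C4-C3 turned out 0.07 Å too long, which counts as a hit. The forecast of 2.50 Å for N1-C9 turned out 0.04 Å too short, which counts as a hit. The path closes with C4-C3 measuring 1.51 Å at the product end of the path and N1-C9 measuring 1.41 Å.

How far has each bond come? Charges are IAO charges and bond orders are Wiberg bond orders in the IAO basis, at B3LYP-D3(BJ)/def2-SVP. C4-C3 stands at 37% of its change in bond order at the transition state, while N1-C9 stands at 16% of its change in bond order. The saddle point carries a bond order of 0.38 for C4-C3 and a bond order of 0.17 for N1-C9. In the multiple bonds of the two partners it carries a bond order of 1.38 for C4-N2 and a bond order of 2.46 for C3-C9. Along the path N1-C9 lags behind C4-C3. The blind forecast that C4-C3 would be further along than N1-C9 at the transition state holds: at the transition state, N1-C9 is less advanced than C4-C3. On average the two forming bonds stand at 26% of their change in bond order at the transition state, and the transition state is early. Along the path the bonds change in one stage.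

Which partner gives electrons at this point? The calculation assigns a net charge of 0.02 e on partner A at the transition state and a net charge of -0.02 e on partner B at the transition state.

How high is the step? Energies are given in free energy (harmonic, 1 M) at B3LYP-D3(BJ)/def2-TZVP//B3LYP-D3(BJ)/def2-SVP in the gas phase and a barrier is counted from the complex of the two partners, unless something else is named. The climb comes out as a barrier of 17.9 kcal/mol at B3LYP-D3(BJ)/def2-TZVP//B3LYP-D3(BJ)/def2-SVP in the gas phase, in free energy (harmonic, 1 M), above the complex of the two partners. The blind forecast of 25.0 kcal/mol for the barrier in free energy (harmonic, 1 M) above the complex of the two partners at B3LYP-D3(BJ)/def2-TZVP//B3LYP-D3(BJ)/def2-SVP in the gas phase turned out 7.1 kcal/mol too high.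

What does it cost to bend each partner into shape? The electronic distortion energy of partner B at B3LYP-D3(BJ)/def2-SVP in the gas phase, 9.0 kcal/mol, is smaller than that of partner A, 10.6 kcal/mol. Against this distortion stands an electronic interaction energy of -16.5 kcal/mol between the two distorted partners at the transition state at B3LYP-D3(BJ)/def2-SVP in the gas phase. On the orbital side, the gap from the HOMO of partner A to the LUMO of partner B at B3LYP-D3(BJ)/def2-SVP, 4.8 eV, and the gap from the HOMO of partner B to the LUMO of partner A at B3LYP-D3(BJ)/def2-SVP, 4.9 eV, are about the same. The step closes with a -34.8 kcal/mol reaction energy at B3LYP-D3(BJ)/def2-TZVP//B3LYP-D3(BJ)/def2-SVP in the gas phase, in free energy (harmonic, 1 M), between the minima at the two ends of the path.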